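Let us start with the drawing of `O[c:5]1[cH:3]o[cH:7][cH:8]1`. It is a five-membered ring with one ring oxygen, and C3 and C7 are the two carbons bonded to that oxygen. C5 carries the hydroxy group and sits between C3 and C8. In the product `O[C:5]1=[CH:8][CH:7]2O[CH:3]21` the bond C3-C7 forms, so a three-membered ring containing the oxygen is fused to a four-membered carbon ring. C5-C8 rises to a double bond there.

What would one say with only the drawings in hand? The forecaster reasoned that the step should be costly since the planar ring's cyclic conjugation would be given up. It reasoned that two small fused rings would place the product at high energy, and that a four-electron thermal closure of this sense would be disfavoured. The forecaster thought the reverse opening should cost only a small amount, so the forward barrier was expected to lie close above the reaction energy. It reasoned that the new bond should already be fairly short at the saddle point.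

Now we go to the transition state and ask how close the two carbons have come. The optimised structure has C3-C7 measuring 2.00 Å at the transition state, against C3-C7 measuring 1.46 Å at the product end of the path. On that distance, the blind forecast of 1.90 Å for C3-C7 at the transition state was 0.10 Å too short, which counts as a hit. A word on definitions: the charges are IAO charges and the bond orders are of Wiberg's kind, in the IAO basis, at B3LYP-D3(BJ)/def2-SVP. We find a C3-C7 bond order of 0.42 at the transition state, and C3-C7 has made 33% of its change in bond order. As for its place on the path, the saddle point is early.

How high is the climb? Our convention: unless something else is named, an energy here is an electronic energy at ωB97M-V/def2-TZVP on geometries from B3LYP-D3(BJ)/def2-SVP in the gas phase, and a barrier is counted from the minimum at the reactant end of the path. The calculation gives a barrier in electronic energy above the minimum at the reactant end of the path at ωB97M-V/def2-TZVP//B3LYP-D3(BJ)/def2-SVP in the gas phase that comes to 98.9 kcal/mol. The step ends with a reaction energy in electronic energy between the minima at the two ends of the path at ωB97M-V/def2-TZVP//B3LYP-D3(BJ)/def2-SVP in the gas phase that comes to 57.2 kcal/mol. At this level the barrier lies further above the reaction energy than the forecaster expected, so the reverse opening costs more than was guessed. The blind forecast of 68.0 kcal/mol for the barrier in electronic energy above the minimum at the reactant end of the path at ωB97M-V/def2-TZVP//B3LYP-D3(BJ)/def2-SVP in the gas phase was 30.9 kcal/mol too low.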